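`CC(C)/[CH:4]=[S+:2]/[O-:7].C/[CH:3]=[CH:8]\c1ccco1`

A student asks: what does swapping the 2-furyl group on C8 for a trifluoromethyl group do to this cycloaddition and its transition state?

Start with the drawings. Both reactions share one partner, `CC(C)/[CH:4]=[S+:2]/[O-:7]`: C4 carries an isopropyl group and is double-bonded to S2, which holds O7. The other partner is an alkene with a methyl group on C3 and the varied group on C8: `C/[CH:3]=[CH:8]\c1ccco1` in the 2-furyl member and `C/[CH:3]=[CH:8]\C(F)(F)F` in the trifluoromethyl member. Two new bonds must form, C4-C8 and O7-C3, and the product holds a ring of five atoms: C4, S2, O7, C3 and C8. C4-S2 and C8-C3 each drop to a single bond. The varied group thus sits directly on an atom that takes a new bond, and C3 stands right next to it.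

A blind forecast came before any numbers. The forecaster reasoned that O7 would be the negative end of its partner and would seek an electron-poor C3. The forecaster argued that the trifluoromethyl group would pull electron density out of the double bond and leave C3 open to O7. The furyl ring was expected to push electron density into the double bond. The forecaster thought that any conjugation from the ring would be mismatched, with the ring on C8 and cationic character expected on C3. The forecaster concluded that the trifluoromethyl member should have the lower barrier, and it guessed a size for the gap between the two.

Energies are given in electronic energy at ωB97M-V/def2-TZVP//B3LYP-D3(BJ)/def2-SVP in the gas phase, unless something else is named, and a barrier is counted from the separated molecules. On the ordering of the two members, the blind forecast that the trifluoromethyl member would have the lower barrier holds: the barrier in electronic energy above the separated molecules at ωB97M-V/def2-TZVP//B3LYP-D3(BJ)/def2-SVP in the gas phase for the 2-furyl member, 18.5 kcal/mol, is higher than that for the trifluoromethyl member, 17.4 kcal/mol. For the size of the separation, the blind forecast of 2.0 kcal/mol for the gap by which the trifluoromethyl member would lie below the other, both barriers taken in electronic energy above the separated molecules at ωB97M-V/def2-TZVP//B3LYP-D3(BJ)/def2-SVP in the gas phase, came out 0.9 kcal/mol too large, which counts as a hit. Going from one member to the other, the barrier in electronic energy above the separated molecules at ωB97M-V/def2-TZVP//B3LYP-D3(BJ)/def2-SVP in the gas phase of the 2-furyl member lies 1.1 kcal/mol above that of the trifluoromethyl member.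

Next come the transition states, where the two forming bonds are the ones to ask about. The bond orders are of Wiberg's kind, in the IAO basis, at B3LYP-D3(BJ)/def2-SVP. Taking the members in turn, at the transition state of the trifluoromethyl member, O7-C3 and C4-C8 are about equally far along. At the transition state of the 2-furyl member, O7-C3 and C4-C8 are about equally far along. Setting the members side by side, the two members are about the same in the C4-C8 distance, the O7-C3 distance, the mean share of their change in bond order that the two forming bonds have made and the synchronicity, all at the transition state. As for the place of this point on the path, the transition state is early in both members.

Now to where the step ends: the reaction energy in electronic energy between the separate, relaxed molecules of the two sides at ωB97M-V/def2-TZVP//B3LYP-D3(BJ)/def2-SVP in the gas phase for the 2-furyl member, -35.6 kcal/mol, is higher than that for the trifluoromethyl member, -38.2 kcal/mol. A further comparison of the two barriers closes the account: the barrier in electronic energy above the separated molecules at B3LYP-D3(BJ)/def2-SVP in the gas phase for the trifluoromethyl member, 4.8 kcal/mol, is lower than that for the 2-furyl member, 7.8 kcal/mol.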